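What happens to the atoms of this cyano-bearing bicyclic diene when it gives off ethene, and how high is the barrier of that step?

Start from the groups at the reacting atoms in the step as drawn: `N#C[C:8]1=[C:3](C#N)[C@@:7]2(c3ccoc3)[CH:9]=[CH:10][C@@H:2]1[CH2:11][CH2:1]2>>N#C[c:8]1[c:3](C#N)[c:7](-c2ccoc2)[cH:9][cH:10][cH:2]1.[CH2:11]=[CH2:1]`. As drawn, from left to right, this step is a retro-Diels-Alder loss of an alkene from a bicyclooctadiene to an arene.

The reactant has two bridgehead carbons, C7 and C2, joined by three bridges. C7 bears a furan ring, attached through its beta carbon, and C2 bears one hydrogen. One bridge runs through C3 and C8, which are joined by a double bond, and each of these two carbons bears a cyano group. A second bridge runs through C9 and C10, also joined by a double bond, and each of these bears one hydrogen. The third bridge is saturated: C1 and C11 are methylene carbons joined by a single bond, with C1 bonded to C7 and C11 bonded to C2. The furan ring and the cyano groups stand directly beside the bonds that change, and they take no part in them.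

Two bonds break in this step: C7-C1 and C2-C11. C11-C1 rises to a double bond, and the two methylene carbons leave as ethene. C7-C3, C7-C9, C8-C2 and C2-C10, each single as drawn in the reactant, gain double-bond character. C3-C8 and C10-C9, double as drawn, end up as bonds of the new ring. That ring is a six-membered benzene ring of C7, C3, C8, C2, C10 and C9; it bears the furan ring on C7, cyano groups on C3 and C8, and hydrogens on C2, C10 and C9.

Barriers from the reactant at its lowest located minimum, in electronic energy, in the gas phase, on geometries optimised at B3LYP-D3(BJ)/def2-SVP. The barrier of this step: 28.7 kcal/mol at B3LYP/def2-SVP; 27.6 kcal/mol at B3LYP-D3(BJ)/def2-SVP; the move, -1.1 kcal/mol. Its class, 112 steps computed alike, has a median of -1.1 kcal/mol for that change, with eight of ten from -1.5 kcal/mol to -0.8 kcal/mol: this step lies inside that span. What to allow for on a next step of this class computed alike: 0.4 kcal/mol around the barrier at B3LYP/def2-SVP with the class's median added, as in eight of ten or more of these steps. On this step itself 28.7 kcal/mol with the median added gives 27.6 kcal/mol, 0.0 kcal/mol from the 27.6 kcal/mol at B3LYP-D3(BJ)/def2-SVP: within that allowance; without the median added the miss is 1.1 kcal/mol; this step is one of the 112 steps counted.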